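I start at the reactant end of the path, with the structures as drawn. Here is the step, reactant on the left and product on the right: `CCC[C:4]([CH-:5][N+:8]#[C:6]C)=[C:3](C)[CH3:10]>>CCC/[C:4](=[CH:5]/[N:8]=[CH:6]/C)[C:3](C)=[CH2:10]`.

I read the left side atom by atom. C6 is the nitrile carbon, it carries a methyl group, and it is joined to N8. N8 holds the formal plus charge. C5 holds the formal minus charge and is joined to N8 and to C4. C4 carries a propyl chain and a double bond to C3. C3 carries a methyl group and also C10. C10 is a second methyl carbon, and H10 sits on it. So the chain to watch runs C6, N8, C5, C4, C3, C10: six atoms in a row.

Now the right side. The former H10 stands on C6. The formal charges are gone. The carbon-nitrogen triple bond on the left is a double bond on the right. The propyl chain on C4 and the methyl group on C3 keep their places, and C5 keeps its one hydrogen.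

I commit to the bookkeeping. H10-C6 forms. H10-C10 breaks. C10-C3 rises to a double bond. C4-C5 rises to a double bond. C3-C4 drops to a single bond.

The step drawn here, read from left to right, is a [1,6] shift of hydrogen from a methyl group, cis to the dipole on the far carbon of the vinyl group, to the nitrile carbon of a C-vinyl nitrile ylide, giving a 2-azatriene.

The drawing gives me atoms and bonds, and it gives me no heights. For those I turn to the calculation, and I fix its terms now. The level is B3LYP-D3(BJ)/def2-SVP in the gas phase, the energies are given in electronic energy and a barrier is counted from the minimum at the reactant end of the path, unless something else is named. Bond orders are Wiberg bond orders in the IAO basis and charges are IAO charges. The path has a single stage.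

My eye goes to H10, the atom that moves, and to its two neighbours C10 and C6. 51% into the stretch of the path in which the bonds change, the electronic energy at B3LYP-D3(BJ)/def2-SVP in the gas phase stands at 10.1 kcal/mol above the minimum at the reactant end of the path; H10-C6 is 1.55 Å long (bond order 0.26), H10-C10 is 1.21 Å long (0.67).

Where does the transition state lie? 56% of the stretch of the path in which the bonds change lies before the transition state.

How high is the climb to it? The calculation puts it at a 10.5 kcal/mol barrier at B3LYP-D3(BJ)/def2-SVP in the gas phase, in electronic energy, above the minimum at the reactant end of the path, and beside it stands a 14.1 kcal/mol barrier at ωB97M-V/def2-TZVP//B3LYP-D3(BJ)/def2-SVP in the gas phase, in electronic energy, above the minimum at the reactant end of the path.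

How much of the change in bond order is done at that point? The two forming and breaking bonds have made 42% of their change in bond order at the transition state, on average: by that measure (under 40% early, over 60% late) it is central; where it lies on the way, in per cent of the stretch, is another measure.

I note that and move on. I go back to H10, with C6 and C10 on its two sides. 96% into the stretch of the path in which the bonds change, the electronic energy at B3LYP-D3(BJ)/def2-SVP in the gas phase stands at 4.4 kcal/mol below the minimum at the reactant end of the path; H10-C6 is 1.11 Å long (bond order 0.86), H10-C10 is 1.98 Å long (0.05).

From the point at 96% of that stretch the energy has 13.4 kcal/mol yet to fall to the minimum at the product end of the path. The calculation gives a -17.8 kcal/mol reaction energy at B3LYP-D3(BJ)/def2-SVP in the gas phase, in electronic energy, between the minima at the two ends of the path.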